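Two bonds have to be made in `C[C:2](C)=[N+:9]=[N-:5].C[C:3](C1CCC1)=[CH2:7]>>C[C:2]1(C)[N:9]=[N:5][C@@:3](C)(C2CCC2)[CH2:7]1`: C2-C7 and N5-C3. I place the atoms. C2 is the carbon with two methyl groups at the end of the diazo unit. N9 is the central nitrogen and N5 the terminal one. C3 carries a methyl and the cyclobutyl group, and C7 is the methylene end of the alkene. Now the bonds already there. C2-N9 drops to a single bond. C7-C3 drops to a single bond. Neither of them comes apart. As drawn, N9 has the positive formal charge and N5 the negative one; in the product both are neutral. C2 ends up bonded to N9, C7 and its two methyl groups. C3 ends up bonded to N5, C7, its methyl and the cyclobutyl group. The new ring holds C2, N9, N5, C3 and C7.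

The step drawn here, read from left to right, is a 1,3-dipolar cycloaddition of a diazo compound to an alkene.

I fix the geometries next. The saddle point and the minima on both sides were optimised at B3LYP-D3(BJ)/def2-SVP. At the saddle point the reacting atoms form a ring of five atoms. Every other level I use is a single point on those geometries. So I have three questions. How high is the barrier at the geometry's own level? What is the reaction energy there? What happens to each number when the level changes and the atoms stay where they are?

The level is B3LYP-D3(BJ)/def2-SVP in the gas phase, the energies are given in electronic energy and a barrier is counted from the separated molecules, unless something else is named. The calculation finds a barrier that comes to 9.4 kcal/mol in electronic energy above the separated molecules at B3LYP-D3(BJ)/def2-SVP in the gas phase. For the whole step I take a -38.0 kcal/mol reaction energy in electronic energy between the separate, relaxed molecules of the two sides at B3LYP-D3(BJ)/def2-SVP in the gas phase.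

That pair is my reference. Now I change the functional and leave the basis set alone. This single point yields a barrier that comes to 9.2 kcal/mol in electronic energy above the separated molecules at PBE0-D3(BJ)/def2-SVP//B3LYP-D3(BJ)/def2-SVP in the gas phase. The two sides of the step stand apart by a -45.8 kcal/mol reaction energy in electronic energy between the separate, relaxed molecules of the two sides at PBE0-D3(BJ)/def2-SVP//B3LYP-D3(BJ)/def2-SVP in the gas phase. Set against B3LYP-D3(BJ)/def2-SVP, PBE0-D3(BJ)/def2-SVP//B3LYP-D3(BJ)/def2-SVP moves the barrier, counted from the separated molecules, by 0.2 kcal/mol: the two values count as about the same; both barriers are in electronic energy in the gas phase.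

Next I keep that functional and change the basis set. Here I get a barrier that comes to 11.1 kcal/mol in electronic energy above the separated molecules at PBE0-D3(BJ)/def2-TZVP//B3LYP-D3(BJ)/def2-SVP in the gas phase. The whole step comes out with a -42.7 kcal/mol reaction energy in electronic energy between the separate, relaxed molecules of the two sides at PBE0-D3(BJ)/def2-TZVP//B3LYP-D3(BJ)/def2-SVP in the gas phase. Set against B3LYP-D3(BJ)/def2-SVP, PBE0-D3(BJ)/def2-TZVP//B3LYP-D3(BJ)/def2-SVP raises the barrier, counted from the separated molecules, by 1.7 kcal/mol; both barriers are in electronic energy in the gas phase.

One functional remains, on that basis set. The final single point brings a barrier that comes to 15.0 kcal/mol in electronic energy above the separated molecules at ωB97X-D/def2-TZVP//B3LYP-D3(BJ)/def2-SVP in the gas phase. Across the step it has a -41.7 kcal/mol reaction energy in electronic energy between the separate, relaxed molecules of the two sides at ωB97X-D/def2-TZVP//B3LYP-D3(BJ)/def2-SVP in the gas phase. Set against B3LYP-D3(BJ)/def2-SVP, ωB97X-D/def2-TZVP//B3LYP-D3(BJ)/def2-SVP raises the barrier, counted from the separated molecules, by 5.6 kcal/mol; both barriers are in electronic energy in the gas phase.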